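Bonds to make and break in `C[CH:7]=[N+:3]=[N-:1].COc1cccc(C[C:2]#[CH:5])c1>>COc1cccc(C[C:2]2=[CH:5][C@H:7](C)[N:3]=[N:1]2)c1`: C7-C5 and N1-C2 form, and nothing breaks outright. C7-N3 drops to a single bond. C5-C2 goes from a triple bond to a double bond. As drawn, from left to right, this step is a 1,3-dipolar cycloaddition of a diazo compound to an alkyne.

Reading the two partners off the drawing, for later: C7 is the diazo carbon, carrying one hydrogen and a methyl group, N3 is the central nitrogen and N1 the terminal one. On the alkyne, C5 is the terminal carbon with its hydrogen, and C2 carries the methylene group that leads to the benzene ring, which also bears a methoxy group. So N1 bonds to the substituted alkyne carbon and C7 to the terminal one. In the product, C2, C5, C7, N3 and N1 make a ring of five atoms, and C7 is a stereocentre holding its hydrogen and methyl group.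

At the saddle point the reacting atoms form a ring of five atoms. That saddle point and the minima on both sides were optimised at B3LYP-D3(BJ)/def2-SVP in the gas phase. Every other level in these notes is a single point on those geometries.

Open questions: how high is the barrier at the level of the geometry, where does the reaction energy land, and how far do these numbers differ at the other levels?

Convention for what comes next: unless something else is named, an energy here is an electronic energy at B3LYP-D3(BJ)/def2-SVP in the gas phase and a barrier is counted from the separated molecules. The calculation gives an 11.3 kcal/mol barrier at B3LYP-D3(BJ)/def2-SVP in the gas phase, in electronic energy, above the separated molecules. For the whole step, the computed value is a reaction energy of -58.0 kcal/mol at B3LYP-D3(BJ)/def2-SVP in the gas phase, in electronic energy, between the separate, relaxed molecules of the two sides.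

Now the level whose name differs only in the basis set. The saddle point comes out with a 9.8 kcal/mol barrier at B3LYP-D3(BJ)/6-31G(d)//B3LYP-D3(BJ)/def2-SVP in the gas phase, in electronic energy, above the separated molecules. The two sides of the reaction are separated by a reaction energy of -61.8 kcal/mol at B3LYP-D3(BJ)/6-31G(d)//B3LYP-D3(BJ)/def2-SVP in the gas phase, in electronic energy, between the separate, relaxed molecules of the two sides. What is the shift against the starting barrier? In electronic energy in the gas phase, the change from B3LYP-D3(BJ)/def2-SVP to B3LYP-D3(BJ)/6-31G(d)//B3LYP-D3(BJ)/def2-SVP lowers the barrier, counted from the separated molecules, by 1.5 kcal/mol.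

Next, the two levels that share one basis set and carry different functionals. Take the Minnesota-free name with the letter M first: the single point there gives a 14.5 kcal/mol barrier at ωB97M-V/def2-TZVP//B3LYP-D3(BJ)/def2-SVP in the gas phase, in electronic energy, above the separated molecules. The step as a whole comes to a reaction energy of -60.2 kcal/mol at ωB97M-V/def2-TZVP//B3LYP-D3(BJ)/def2-SVP in the gas phase, in electronic energy, between the separate, relaxed molecules of the two sides. And the shift for this one? In electronic energy in the gas phase, the change from B3LYP-D3(BJ)/def2-SVP to ωB97M-V/def2-TZVP//B3LYP-D3(BJ)/def2-SVP raises the barrier, counted from the separated molecules, by 3.2 kcal/mol.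

Last level on my list. Its single point yields a 16.4 kcal/mol barrier at ωB97X-D/def2-TZVP//B3LYP-D3(BJ)/def2-SVP in the gas phase, in electronic energy, above the separated molecules. For the overall step, the calculation has a reaction energy of -58.8 kcal/mol at ωB97X-D/def2-TZVP//B3LYP-D3(BJ)/def2-SVP in the gas phase, in electronic energy, between the separate, relaxed molecules of the two sides. Which way does the barrier shift here, and by how much? In electronic energy in the gas phase, the change from B3LYP-D3(BJ)/def2-SVP to ωB97X-D/def2-TZVP//B3LYP-D3(BJ)/def2-SVP raises the barrier, counted from the separated molecules, by 5.1 kcal/mol.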